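`O=c1o[cH:2][cH:8][cH:9][cH:6]1.c1coc([CH:5]=[CH2:7])c1>>O=C1O[C@@H:2]2[CH:8]=[CH:9][C@H:6]1[C@@H:5](c1ccco1)[CH2:7]2`

`O=c1o[cH:2][cH:8][cH:9][cH:6]1.C1CC1[CH:5]=[CH2:7]>>O=C1O[C@@H:2]2[CH:8]=[CH:9][C@H:6]1[C@@H:5](C1CC1)[CH2:7]2`

The two reactions drawn here belong to one class: read from left to right, each is a Diels-Alder reaction of a 2-pyrone with an alkene.

One change separates the two drawings: the group on C5 of the alkene. The 2-furyl member carries a furan ring there, joined through the ring carbon next to the furan oxygen; the cyclopropyl member carries a three-membered carbon ring. The rest of the drawing is shared. The pyrone is one molecule in both reactions, a cyclic ester whose six-membered ring runs through the ring oxygen, C2, C8, C9, C6 and the carbonyl carbon. It is the diene, with C2 on the oxygen side and C6 on the carbonyl side as its two ends. The alkene contributes C5 and C7, with C7 as a methylene end. Two bonds form: C6-C5 and C2-C7. No bond breaks. C8-C2, C6-C9 and C5-C7 each drop to a single bond, and C9-C8 rises to a double bond. The changed group sits on C5, a reacting atom. C5 is one end of the new bond C6-C5. The products are bridged bicyclic lactones with C2 and C6 as bridgeheads, linked by three two-atom bridges: C8 and C9, the ester oxygen and carbonyl carbon, and C7 and C5, which bears the group.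

At 1.0 kcal/mol or less a gap counts as too close to call; the numbers compared are electronic energies in the gas phase; the zero of both barriers is the separated molecules; the energies at both levels rest on the geometries optimised at B3LYP-D3(BJ)/def2-SVP.

The barriers at B3LYP/def2-SVP are 24.0 kcal/mol for the 2-furyl member and 26.3 kcal/mol for the cyclopropyl member: the 2-furyl member has the lower one, by 2.3 kcal/mol.

At B3LYP-D3(BJ)/def2-SVP the calculation gives 14.3 kcal/mol for the 2-furyl member and 16.4 kcal/mol for the cyclopropyl member: the 2-furyl member has the lower one, by 2.1 kcal/mol.

The barriers move by -9.7 kcal/mol for the 2-furyl member and by -9.9 kcal/mol for the cyclopropyl member between B3LYP/def2-SVP and B3LYP-D3(BJ)/def2-SVP; the cyclopropyl member's barrier less the 2-furyl member's makes a gap of +2.3 kcal/mol before the change and of +2.1 kcal/mol after, a move of 0.2 kcal/mol.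

With 178 pairs of 125 reactions of this class counted, a gap moves by 0.8 kcal/mol in the median where a barrier moves by 11.0 kcal/mol (sizes alone), and by 1.4 kcal/mol or less in eight pairs of ten; 122 of the pairs have a gap that is called at B3LYP/def2-SVP: at B3LYP-D3(BJ)/def2-SVP the order is kept in 107 of these, turned round in 1 and too close to call in 14; this pair is among those counted.

Should a further pair of this class come up, the gap at B3LYP-D3(BJ)/def2-SVP is usually found within 1.4 kcal/mol of the gap at B3LYP/def2-SVP; against a gap's 0.8 kcal/mol, a barrier's own median move is 11.0 kcal/mol: twice as much or more; how true either level is lies outside these numbers.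

The gap of this pair moves by 0.2 kcal/mol, which lies within the 1.4 kcal/mol of eight in ten; the 2-furyl member has the lower barrier at B3LYP/def2-SVP and at B3LYP-D3(BJ)/def2-SVP alike: the order holds.

How often such an estimate holds was counted on some computed cases of the class; for further cases it may hold less often.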